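`O=[C:3]=[CH:6]Br.O=[C:5]=[CH:7]Br`

The bonds to be made are C6-C5 and C3-C7: these two bonds form, while the carbon-carbon double bonds C6-C3 and C7-C5 each drop to a single bond, and no bond breaks. In labelled form the reaction is `O=[C:3]=[CH:6]Br.O=[C:5]=[CH:7]Br>>O=[C:3]1[C@@H:6](Br)[C:5](=O)[C@@H:7]1Br`. The two reactants are the same compound, bromoketene, `O=C=CBr`, taken as two molecules. In the first molecule, `O=[C:3]=[CH:6]Br`, C3 carries a doubly bonded oxygen and is joined by a second double bond to C6; it bears neither hydrogen nor bromine. C6 is the end carbon of this chain and carries one hydrogen and one bromine. The second molecule, `O=[C:5]=[CH:7]Br`, repeats this arrangement, with C5 as the carbon that carries the oxygen and C7 as the carbon that bears hydrogen and bromine. Bromine is the only substituent other than hydrogen in either molecule, and it stands on C6 and C7, the atoms next to C3 and C5. All four of these carbons are reacting atoms. Each new bond joins the bromine-bearing carbon of one molecule to the oxygen-bearing carbon of the other. The product, `O=C1[C@H](Br)C(=O)[C@H]1Br`, labelled `O=[C:3]1[C@@H:6](Br)[C:5](=O)[C@@H:7]1Br`, is a four-membered ring of carbon atoms that runs C3, C6, C5, C7 and back to C3. C3 and C5 are not bonded to each other, and each remains a carbonyl carbon with its doubly bonded oxygen, now as a ketone group in the ring. C6 and C7 are likewise not bonded to each other; each keeps its bromine and its hydrogen and now has C3 and C5 as its two ring neighbours. Both bromine atoms therefore end up on ring carbons flanked by the two carbonyl carbons. As drawn, C6 and C7 are stereocentres in the product, each with a defined configuration. For this reaction's class there is a card, counted over 40 reactions that we computed ourselves; as drawn, each is a [2+2] cycloaddition of two ketenes to a cyclobutane-1,3-dione, and each has a path that joins its two ends; all of them pair two ketenes with at most one group each. The level is ωB97M-V/def2-TZVP//B3LYP-D3(BJ)/def2-SVP in the gas phase, the energies are electronic, and a barrier counts from the separated molecules. The card's barriers have a median of 16.1 kcal/mol; eight of ten lie between 8.6 kcal/mol and 20.6 kcal/mol. As an estimate for a member left out, the median of the others has a mean absolute error of 4.3 kcal/mol; for 25% of the members it lies within two kcal/mol. The card's estimate for this reaction, made without it, comes to 15.8 kcal/mol. Its calculated barrier is 17.0 kcal/mol. This barrier lies inside the span in which eight of ten of the card's barriers lie. The estimate came out 1.2 kcal/mol too low, a miss smaller than the card's mean error of 4.3 kcal/mol. At the saddle point, for C6-C5 eight of ten of the card's reactions have 1.70 Å to 1.91 Å, the card estimates 1.75 Å, and the calculation gives 1.81 Å; for C3-C7 eight of ten of the card's reactions have 2.57 Å to 2.84 Å, the card estimates 2.70 Å, and the calculation gives 2.77 Å. By how far its bonds have changed, this is an early transition state.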